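Which groups sit on the reacting atoms of `O=[C:1]=[CH:5]C(F)(F)F.C1C[CH:2]=[CH:7]O1>>O=[C:1]1[C@H:5](C(F)(F)F)[C@H:7]2OCC[C@@H:2]12`? In the ketene, C1 bears the carbonyl oxygen and is double-bonded to C5, and C5 bears one hydrogen and the trifluoromethyl group. In the alkene, a five-membered ring with one oxygen, C7 bears one hydrogen and the ring oxygen, C2 bears one hydrogen and a ring methylene group, and the double bond joins C2 and C7.

As drawn, from left to right, this step is a [2+2] cycloaddition of a ketene with an alkene to a cyclobutanone.

Which bonds change, and between which atoms? C5-C7 forms, joining the ketene carbon that bears the trifluoromethyl group to the alkene carbon that bears the ring oxygen. C1-C2 forms, joining the carbonyl carbon to the other alkene carbon. C5-C1 drops to a single bond, and C2-C7 drops to a single bond.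

What is new in the product? It holds a four-membered ring of C1, C5, C7 and C2, fused to the oxygen ring along C2-C7. C1 is now a ring ketone carbon flanked by C2 and C5, and C5, C7 and C2 are drawn as defined stereocentres.

Electronic energies in the gas phase, barriers from the separated molecules; both levels on geometries from B3LYP-D3(BJ)/def2-SVP. 16.2 kcal/mol at M06-2X/def2-TZVP, 15.1 kcal/mol at ωB97M-V/def2-TZVP: this step's barrier moves by -1.1 kcal/mol between the two. Its class, 76 steps computed alike, has a median of 0.0 kcal/mol for that change, with eight of ten from -0.5 kcal/mol to +0.5 kcal/mol: this step lies under the lower end of that span. In the median the class hardly moves, by 0.0 kcal/mol: what matters is the allowance; for a next step of this class computed alike, add the class's median to its barrier at M06-2X/def2-TZVP and allow 0.5 kcal/mol either way for the barrier at ωB97M-V/def2-TZVP: eight of ten or more of the counted steps lay inside. Taken as it is, this step's barrier at M06-2X/def2-TZVP misses the one at ωB97M-V/def2-TZVP by 1.1 kcal/mol; adding the median gives 16.2 kcal/mol and leaves 1.1 kcal/mol: outside the allowance. The 76 steps counted include this step.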